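The carbamoyl member is `Fc1ccccc1[C:8]#[N+:6][S-:2].NC(=O)[CH:7]=[CH2:3]>>NC(=O)[C@@H:7]1[S:2][N:6]=[C:8](c2ccccc2F)[CH2:3]1`, and the formyl member is `Fc1ccccc1[C:8]#[N+:6][S-:2].O=C[CH:7]=[CH2:3]>>O=C[C@H:7]1[S:2][N:6]=[C:8](c2ccccc2F)[CH2:3]1`.

One class holds both reactions shown: taken from left to right as drawn, either one is a 1,3-dipolar cycloaddition of a nitrile sulfide to an alkene.

The carbamoyl member and the formyl member differ in one group, the group on C7: a carbamoyl group in the one, a formyl group in the other. On the left-hand side of each reaction stand two molecules. One is the nitrile sulfide, with a fluorophenyl ring on C8 and the chain C8, N6, S2, and with formal charges on N6 and S2. The other is an alkene, with C3 as its methylene end and C7 as the carbon that carries the changed group. Each right-hand side is one uncharged molecule built on a five-membered ring. Its ring atoms run C7, S2, N6, C8, C3. Two bonds stand on the right-hand side that the left-hand side lacks: C8-C3 and S2-C7. C3-C7 drops to a single bond. C8-N6, a triple bond on the left-hand side, is a double bond on the right-hand side. The changed group sits directly on C7 on both sides, on an alkene carbon on the left-hand side and on a ring carbon on the right-hand side. C7 is thus an atom whose bonds change. The carbonyl carbon of the group bears an amino nitrogen in the carbamoyl member and a hydrogen in the formyl member, and that atom stands two bonds from C7, outside the ring.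

Only the level changes; the reaction energies stay electronic and in the gas phase; both reaction energies are defined alike: the difference between the separate, relaxed molecules of the two sides, with the left-hand side subtracted; the structures of reactants and products were optimised once, at B3LYP-D3(BJ)/def2-SVP, and both levels use them; reaction energies are ranked with their signs, the more negative being the lower, and not ranked at 1.0 kcal/mol or less apart.

At B3LYP-D3(BJ)/def2-SVP the carbamoyl member shows a reaction energy of -46.2 kcal/mol, the formyl member one of -43.7 kcal/mol: the carbamoyl member is lower in reaction energy by 2.5 kcal/mol.

At ωB97M-V/def2-TZVP, -53.8 kcal/mol is computed as the reaction energy of the carbamoyl member, -51.5 kcal/mol as that of the formyl member; the two differ by 2.3 kcal/mol, with the carbamoyl member the lower.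

The difference, the formyl member's reaction energy less the carbamoyl member's, is itself a reaction energy: that of a formal exchange, the formyl member's reaction run forwards and the carbamoyl member's run backwards.

Between B3LYP-D3(BJ)/def2-SVP and ωB97M-V/def2-TZVP the shifts in reaction energy are -7.6 kcal/mol for the carbamoyl member, -7.8 kcal/mol for the formyl member; with its sign, the difference is +2.5 kcal/mol before and +2.3 kcal/mol after the change, 0.2 kcal/mol apart.

For 1,131 pairs from 621 reactions of the class, the median shift of a reaction energy is 7.4 kcal/mol in size, the median change of a difference 0.5 kcal/mol; eight in ten differences change by 1.1 kcal/mol or less; for the 879 pairs that can be ranked at B3LYP-D3(BJ)/def2-SVP, the ranking at ωB97M-V/def2-TZVP is the same in 798, reversed in none and too close to call in 81; this pair was itself counted.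

Looking ahead to the next pair of this class, take the difference as it stands at B3LYP-D3(BJ)/def2-SVP and use that value at ωB97M-V/def2-TZVP: eight pairs out of ten stay within 1.1 kcal/mol; in 798 of the 879 ranked pairs the lower member stays the same; single reaction energies are shifted at least twice as much, 7.4 kcal/mol against 0.5 kcal/mol in the median; whether either level is right in itself, these counts do not say.

This pair's own difference changes by 0.2 kcal/mol between the two settings, within the rule's 1.1 kcal/mol; and the carbamoyl member keeps the lower reaction energy from B3LYP-D3(BJ)/def2-SVP to ωB97M-V/def2-TZVP.

How often such an estimate holds was counted on some computed cases of the class; for further cases it may hold less often.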